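`O=[C:9]=[CH:5]Cl.FC(F)(F)[CH:4]=[O:2]>>O=[C:9]1[C@H:5](Cl)[C@@H:4](C(F)(F)F)[O:2]1`

`O=[C:9]=[CH:5]F.FC(F)(F)[CH:4]=[O:2]>>O=[C:9]1[C@@H:5](F)[C@H:4](C(F)(F)F)[O:2]1`

Taken from left to right as drawn, the one reaction is a [2+2] cycloaddition of a ketene with a carbonyl compound to a beta-lactone and so is the other.

In the chloro member and in the fluoro member alike, the left-hand side holds the same aldehyde, trifluoroacetaldehyde, with its carbonyl carbon C4 and its carbonyl oxygen O2. Each left-hand side also holds a ketene, in which C9 is the central carbon and C5 the terminal carbon, joined to each other by a double bond. The right-hand side of each reaction is one molecule, a beta-lactone with a four-membered ring. C9, C5, C4 and O2 are the ring atoms. Two bonds form: C5-C4 joins the terminal ketene carbon to the aldehyde carbon, and C9-O2 joins the central ketene carbon to the aldehyde oxygen. C5-C9 drops to a single bond, and C4-O2 drops to a single bond.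

The one group that is changed is the halogen on C5: a chlorine atom in the chloro member, a fluorine atom in the fluoro member. On the left-hand side it stands on the terminal ketene carbon, beside one hydrogen. On the right-hand side it stands on the ring carbon C5, which is bonded to C9 and C4. On both sides, then, the halogen is bonded directly to an atom whose bonds change.

Which member has the lower, that is the more negative, reaction energy is said only for differences above 1.0 kcal/mol; the four numbers rest on the structures optimised at B3LYP-D3(BJ)/def2-SVP; either member's reaction energy is a difference between the separate, relaxed molecules of the two sides: right-hand side less left-hand side; neither the kind of energy nor the medium changes: each number is an electronic reaction energy in the gas phase.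

The chloro member's reaction energy at B3LYP-D3(BJ)/def2-SVP amounts to -42.2 kcal/mol, the fluoro member's to -49.0 kcal/mol: the fluoro member is lower in reaction energy by 6.8 kcal/mol.

The chloro member has a reaction energy of -42.3 kcal/mol at ωB97M-V/def2-TZVP, the fluoro member one of -49.3 kcal/mol; the fluoro member's reaction energy is the lower of the two, by 7.0 kcal/mol.

The difference, the fluoro member's reaction energy less the chloro member's, is what a formal exchange would cost or give: the fluoro member's reaction forwards together with the chloro member's backwards.

Between B3LYP-D3(BJ)/def2-SVP and ωB97M-V/def2-TZVP the shifts in reaction energy are -0.1 kcal/mol for the chloro member, -0.3 kcal/mol for the fluoro member; the difference between the two changes by 0.2 kcal/mol, from -6.8 kcal/mol to -7.0 kcal/mol.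

Within the class (461 counted pairs from 357 reactions), the median sizes are 0.8 kcal/mol for the shift of a reaction energy and 0.4 kcal/mol for the change of a difference; in eight pairs out of ten the change stays at 0.9 kcal/mol or less; ranking is possible at B3LYP-D3(BJ)/def2-SVP for 393 pairs: at ωB97M-V/def2-TZVP the ranking comes out the same in 382, opposite in none, too close to call in 11; that count includes this pair.

Given a further pair from this class, the difference at B3LYP-D3(BJ)/def2-SVP is kept as the estimate at ωB97M-V/def2-TZVP, with 0.9 kcal/mol either way covering eight cases out of ten; the ranking is kept in 382 of 393 ranked pairs; one reaction energy alone shifts by 0.8 kcal/mol in the median, at least double the 0.4 kcal/mol of a difference; the 0.9 kcal/mol reflects how the differences scatter, not how accurate either level is.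

Held against that rule, this pair's difference changes by 0.2 kcal/mol, within the rule's 0.9 kcal/mol; and the fluoro member keeps the lower reaction energy from B3LYP-D3(BJ)/def2-SVP to ωB97M-V/def2-TZVP.

How often such an estimate holds was counted on some computed cases of the class; for further cases it may hold less often.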